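How high is the barrier of this step, if one saddle point can be quoted as several different numbers?

Look at the drawing before anything else: `O1[C@@H](CO)[C@@H]([C@@H]([C@H]1n1cccc1[CH:8]=[O:5])O)O.C/[CH:9]=[CH:11]\[N:1]1[C@H]([C:4](=O)[OH:6])CCC1>>[C@H]1(CO)[C@H](O)[C@H](O)[C@H](O1)n1c([C@H:8]([C@@H:9](/[CH:11]=[N+:1]2\[C@@H](CCC2)[C:4]([O-:6])=O)C)[OH:5])ccc1`. In the substrate, C8 is a formyl carbon bearing O5. It sits on a pyrrole ring, next to the ring nitrogen that carries the sugar. In the propanal proline enamine, C9 bears a methyl group and is double-bonded to C11, and C11 sits on the ring nitrogen N1. The ring carbon next to N1 carries the carboxylic acid group, with C4, O6 and H6. Comparing the two sides, C8-C9 forms, O5-H6 forms and H6-O6 breaks. C11-C9 falls to a single bond, N1-C11 turns into a double bond and O5-C8 becomes a single bond.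

As drawn, the step is an addition of a proline enamine to an aldehyde.

The forecaster pictured one cyclic saddle point, with the acid activating the carbonyl. It reasoned that the pyrrole ring should make this aldehyde less electrophilic than a simple aliphatic one. The forecaster argued that attraction inside the associated pair should offset much of the intrinsic barrier. The forecaster guessed a barrier counted from the separate molecules on these lines.

For the product, the forecaster expected charge separation to be costly in the gas phase. It reasoned that the two charges sitting close should soften that cost. It thought that a carbon-carbon sigma bond replacing a carbon-oxygen pi bond should favour the electronic energy. Two molecules becoming one should favour it too. Lost conjugation should give back part of this gain. The forecaster expected a downhill step overall.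

The zero is the separate molecules, with gas-phase electronic energy, except where stated. OrbMol v2 (a neural network potential) gave the energies and structures.

The saddle point of this step carries a 10.3 kcal/mol barrier, in electronic energy, above the separate molecules. Concerning that figure, the blind guess of 4.0 kcal/mol for the barrier in electronic energy above the separate molecules turned out 6.3 kcal/mol too low. The barrier belongs to a single initial conformer.

Next comes another kind of energy. The treatment of low modes after Grimme gives each vibration an entropy between that of a harmonic oscillator and that of a free rotor, closer to the rotor the softer the vibration, and it leaves zero-point energy and enthalpy harmonic. Free energy (298 K and 1 atm, low modes treated after Grimme) instead of electronic energy lifts the barrier counted from the isolated molecules by 16.3 kcal/mol. That makes a 26.6 kcal/mol barrier, in free energy, above the separate molecules.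

There is a second zero as well, because the two partners can sit together as a bound pair. Counting from the partners' complex instead of the isolated molecules puts 16.4 kcal/mol on the electronic barrier. This second count comes to a 26.7 kcal/mol barrier, in electronic energy, above the two partners' complex. Its counterpart is a 26.9 kcal/mol barrier, in free energy, above the partners' complex.

What remains is where the step goes. The step has a -14.5 kcal/mol reaction energy, in electronic energy, between the isolated, relaxed molecules of the two sides. The blind forecast of -9.0 kcal/mol for the reaction energy in electronic energy between the separate, relaxed molecules of the two sides was 5.5 kcal/mol too high. The step also has a 1.9 kcal/mol reaction energy, in electronic energy, between the minima at either end (a count that starts at the reactant complex). The potential approximates ωB97M-V/def2-TZVPD. A correction fitted to DFT on related steps lowered the energy of the saddle point by three tenths of a kcal/mol. Electronic energies contain no zero-point energy, and a hydrogen moves in this step. The drawing leaves out a hydrogen bond from a hydroxyl hydrogen of the substrate to a carbonyl oxygen of the propanal proline enamine, present at the start and at the end.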